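`C#C[CH-:3][NH+:2]=[CH2:4].C[CH3:7]`

What do the drawn structures show? Both members pair ethane with a three-atom unit C3, N2, C4, drawn with a negative formal charge on C3 and a positive one on N2. The ethynyl member is `C#C[CH-:3][NH+:2]=[CH2:4].C[CH3:7]>>C#C[CH2:3][NH:2][CH2:4][CH2:7]C`, and the cyano member is `N#C[CH-:3][NH+:2]=[CH2:4].C[CH3:7]>>C[CH2:7][CH2:4][NH:2][CH2:3]C#N`. The group that varies sits directly on C3, an atom that gains a bond. The ethynyl group stands there in one member, the cyano group in the other. Everything else is the same.

Which bonds must change? C3-H7 forms, C4-C7 forms and C7-H7 breaks, giving one open-chain amine as product. The reacting atoms C3, N2, C4, C7 and H7 form a ring of five atoms at the transition state.

What would one expect from the structures alone? The forecaster reasoned that the cyano group would stabilise the negative charge on C3 of the reactant more strongly than the ethynyl group would. It reasoned that this stabilisation would be given up as C3 becomes a saturated carbon. The forecaster concluded that the ethynyl reactant should be the more basic and more reactive one, and that its C3 should take up H7 more readily. It also thought that the cyano group would blunt the pull of C3 on the incoming hydrogen.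

How high are the two barriers? A word on convention comes before the energies: unless something else is named, an energy here is an electronic energy at B3LYP-D3/TZVP in the gas phase, and a barrier is counted from the separate reactants, each as the data set optimised it on its own. The energies are the RGD1 data set's own, at B3LYP-D3/TZVP; the set assigned each saddle point to its reaction with a trained classifier and reports no path followed from any of them at a DFT level; bond orders and charges are ours, at B3LYP-D3(BJ)/def2-SVP on the data set's geometries. For this pair the calculation gives a plain result: the barrier in electronic energy at B3LYP-D3/TZVP in the gas phase (above the separate reactants, each as the data set optimised it on its own) of the cyano member and that of the ethynyl member lie 0.9 kcal/mol apart, which counts as about the same. On the two barriers side by side: the blind forecast that the ethynyl member would have the lower barrier does not hold: the barrier in electronic energy at B3LYP-D3/TZVP in the gas phase (above the separate reactants, each as the data set optimised it on its own) for the ethynyl member, 44.5 kcal/mol, and that for the cyano member, 43.6 kcal/mol, are about the same.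

What does the picture at each saddle point hold? On the terms used: by bond order is meant the Wiberg bond order in the IAO basis, by charge the IAO charge, at B3LYP-D3(BJ)/def2-SVP on the data set's geometries. The varied group stands on C3. The charge on that atom is the natural thing to ask about, and the calculation finds that the charge on C3 at the transition state of the cyano member, -0.22 e, is more negative than that at the transition state of the ethynyl member, -0.19 e. For the three bonds that form or break and for the other reacting atoms, the two members are about the same in the share of its change in bond order that C3-H7 has made, the share of its change in bond order that C4-C7 has made, the share of its change in bond order that C7-H7 has made, the charge on H7, the charge on C7 and the charge on C4, all at the transition state. On where the saddle point lies between the two sides, the transition state is central in both members.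

What of the product side? Here the calculation finds that the reaction energy in electronic energy at B3LYP-D3/TZVP in the gas phase (between the molecules of the two sides, each as the data set optimised it on its own) for the ethynyl member, -32.8 kcal/mol, and that for the cyano member, -33.3 kcal/mol, are about the same.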